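`C[C:9](=O)[O:2]/[C:5](C)=[N:7]/c1ccc(C#N)cc1`

What has to be made and what has to be broken, N7-C9 and O2-C9, you can read straight off the reaction as drawn: `C[C:9](=O)[O:2]/[C:5](C)=[N:7]/c1ccc(C#N)cc1>>C[C:9](=O)[N:7](c1ccc(C#N)cc1)[C:5](C)=[O:2]`. As drawn, from left to right, this step is a Mumm rearrangement.

Let me take you through the reactant, `C[C:9](=O)[O:2]/[C:5](C)=[N:7]/c1ccc(C#N)cc1`. Start at C9: what does it carry? It is the carbonyl carbon of an acetyl group, so it bears a methyl group and a doubly bonded oxygen, and its third neighbour is O2. That oxygen is a bridge, with single bonds to C9 and to C5. C5 in turn bears a second methyl group and stands in a double bond to N7. And N7? It has two neighbours in the reactant, C5 and a benzene ring, and that ring carries a cyano group at the position opposite N7.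

Now count the changes; you have four of them. N7-C9 forms. O2-C9 breaks, so the acetyl group leaves O2 and ends up on N7. C5-O2 rises to a double bond, and C5-N7 drops to a single bond. No atom enters or leaves, so reactant and product are isomers. What is new in the product, `C[C:9](=O)[N:7]([C:5](C)=[O:2])c1ccc(C#N)cc1`? N7 now bears two acetyl groups beside the benzene ring, with C9 and C5 as their carbonyl carbons, and O2 is now the carbonyl oxygen on C5. The benzene ring, the cyano group and both methyl groups stand as they did in the reactant.

The geometries come from B3LYP-D3(BJ)/def2-SVP; the barriers, electronic energies in the gas phase, count from the reactant at its lowest located minimum. This step's barrier reads 19.4 kcal/mol at B3LYP/def2-SVP and 18.3 kcal/mol at B3LYP-D3(BJ)/def2-SVP, a move by -1.1 kcal/mol. The 110 steps of its class computed alike show -1.0 kcal/mol in the median for that change, eight of ten between -2.0 kcal/mol and +0.3 kcal/mol: this step lies inside that span. A next step of this class computed alike: its barrier at B3LYP/def2-SVP plus the class's median, give or take 1.3 kcal/mol, is what to expect at B3LYP-D3(BJ)/def2-SVP: it held in eight of ten or more of these steps. For this step too the sum came within the allowance: 18.4 kcal/mol, 0.1 kcal/mol from its barrier at B3LYP-D3(BJ)/def2-SVP; with nothing added the two barriers lie 1.1 kcal/mol apart; this step is one of the 110 steps counted.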